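Start with what sits on the reacting atoms. In `CC(=O)[C:3]#[N+:9][O-:1]` the carbon C3 carries an acetyl group, and the chain C3, N9, O1 ends in a formally negative oxygen. In `O=[N+]([O-])/[CH:2]=[CH:7]/C1CC1` the alkene carbon C2 bears the nitro group and C7 bears a cyclopropyl ring. C3-C2 forms and O1-C7 forms, which gives the ring of `CC(=O)[C:3]1=[N:9][O:1][C@@H:7](C2CC2)[C@@H:2]1[N+](=O)[O-]`; C2-C7 drops to a single bond and C3-N9 drops to a double bond.

The forecaster reasoned that the filled orbital of the acetyl partner should talk mainly to the empty orbital of the nitroalkene. It reasoned that the acetyl group would work against this interaction, so the climb should sit above that of an unsubstituted pair. The forecaster thought the nitro group would keep the climb in check. For the energy released, the forecaster argued that two pi bonds would be traded for two sigma bonds. It expected some loss from the broken conjugation of nitro group and alkene.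

Before any energy, the convention: what follows is electronic energy at ωB97M-V/def2-TZVP on geometries from B3LYP-D3(BJ)/def2-SVP in the gas phase wherever nothing else is named, with each barrier counted from the separated molecules. The saddle point, where the reacting atoms form a ring of five, stands at a barrier in electronic energy above the separated molecules at ωB97M-V/def2-TZVP//B3LYP-D3(BJ)/def2-SVP in the gas phase that comes to 11.9 kcal/mol. On the height of that climb, the blind forecast of 13.0 kcal/mol for the barrier in electronic energy above the separated molecules at ωB97M-V/def2-TZVP//B3LYP-D3(BJ)/def2-SVP in the gas phase lies 1.1 kcal/mol over the calculated value and counts as a hit. The product side comes out as a reaction energy in electronic energy between the separate, relaxed molecules of the two sides at ωB97M-V/def2-TZVP//B3LYP-D3(BJ)/def2-SVP in the gas phase that comes to -50.9 kcal/mol. The blind forecast of -44.0 kcal/mol for the reaction energy in electronic energy between the separate, relaxed molecules of the two sides at ωB97M-V/def2-TZVP//B3LYP-D3(BJ)/def2-SVP in the gas phase lies 6.9 kcal/mol over the calculated value.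

Now the same saddle point in other kinds of energy. For the zero-point term, going from electronic energy to electronic energy with zero-point energy at B3LYP-D3(BJ)/def2-SVP in the gas phase moves the barrier, counted from the separated molecules, by 0.9 kcal/mol, which counts as about the same. One step on, going from electronic energy to enthalpy at B3LYP-D3(BJ)/def2-SVP in the gas phase moves the barrier, counted from the separated molecules, by 0.3 kcal/mol, which counts as about the same. Free energy is a different matter: the calculation finds a barrier in free energy (harmonic, 1 atm) above the separated molecules at ωB97M-V/def2-TZVP//B3LYP-D3(BJ)/def2-SVP in the gas phase that comes to 26.4 kcal/mol. With the soft vibrations treated differently, the result is a barrier in free energy (low modes after Grimme, 1 atm) above the separated molecules at ωB97M-V/def2-TZVP//B3LYP-D3(BJ)/def2-SVP in the gas phase that comes to 26.9 kcal/mol. The standard state of a free energy for dissolved species is a fixed reference concentration of one mole per litre in place of a reference pressure. With that reference the number becomes a barrier in free energy (harmonic, 1 M) above the separated molecules at ωB97M-V/def2-TZVP//B3LYP-D3(BJ)/def2-SVP in the gas phase that comes to 24.5 kcal/mol.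

Last, from where does one count? The two partners can stick to each other before they react, and from that zero the computed value is a barrier in electronic energy above the complex of the two partners at ωB97M-V/def2-TZVP//B3LYP-D3(BJ)/def2-SVP in the gas phase that comes to 20.0 kcal/mol.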